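Start with what is drawn: `F/[CH:4]=[CH:6]/[CH:3]=[CH2:8].Clc1ccccc1[CH:9]=[O:1]>>F[C@@H:4]1[CH:6]=[CH:3][CH2:8][O:1][C@@H:9]1c1ccccc1Cl`. The aldehyde carbon C9 carries a chlorophenyl ring and is double-bonded to O1, with the chlorine on the ring carbon next to the point of attachment. The diene end C4 carries a fluorine in the fluoro member and a hydrogen in the hydrogen member, whose diene is `[CH2:4]=[CH:6][CH:3]=[CH2:8]`. Two bonds form, C4-C9 and C8-O1, and a ring of six atoms closes. In the same step C6-C3 rises to a double bond, while C4-C6, C3-C8 and C9-O1 each drop to a single bond. The one change sits directly on C4, an atom that gains a bond.

The forecaster reasoned that the end of the diene would attack the carbonyl carbon, which would make C4-C9 the demanding bond. The forecaster argued that fluorine would draw electron density away from the very carbon that needs it. Any donation from fluorine should go to C8 at the far end of the diene. The forecaster concluded that the substitution would be mismatched and that the hydrogen member should have the lower barrier. The forecaster guessed a size for the gap as well.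

The setting, unless another is named: electronic energy, ωB97M-V/def2-TZVP//B3LYP-D3(BJ)/def2-SVP, the gas phase, with a barrier measured from the separated molecules. On the order of the two members, the blind forecast that the hydrogen member would have the lower barrier holds: the barrier in electronic energy above the separated molecules at ωB97M-V/def2-TZVP//B3LYP-D3(BJ)/def2-SVP in the gas phase for the fluoro member, 25.7 kcal/mol, is higher than that for the hydrogen member, 23.3 kcal/mol. The blind forecast of 2.0 kcal/mol for the gap by which the hydrogen member would lie below the other, both barriers taken in electronic energy above the separated molecules at ωB97M-V/def2-TZVP//B3LYP-D3(BJ)/def2-SVP in the gas phase, came out 0.4 kcal/mol too small, which counts as a hit. Set side by side, the barrier in electronic energy above the separated molecules at ωB97M-V/def2-TZVP//B3LYP-D3(BJ)/def2-SVP in the gas phase of the fluoro member lies 2.4 kcal/mol above that of the hydrogen member.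

Next comes the transition state of each member, where the reacting atoms form a ring of six atoms on the endo path. By bond order is meant the Wiberg bond order in the IAO basis, by charge the IAO charge, at B3LYP-D3(BJ)/def2-SVP. The new bond at the fluorine-bearing carbon is the first to look at. The fluoro member has a C4-C9 distance of 2.12 Å at the transition state of the fluoro member, and the hydrogen member has a C4-C9 distance of 2.09 Å at the transition state of the hydrogen member. At the far end of the diene, C8-O1 at the transition state of the fluoro member, 1.92 Å, is shorter than that bond at the transition state of the hydrogen member, 1.96 Å. How evenly do the two new bonds form? At the transition state of the fluoro member, C8-O1 and C4-C9 are about equally far along, and C4-C9 and C8-O1 are about equally far along at the transition state of the hydrogen member. Along the path as a whole, the transition state is central in both members.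

Now to the atom that carries the change. On that carbon, the charge on C4 at the transition state of the hydrogen member, -0.29 e, is more negative than that at the transition state of the fluoro member, 0.14 e. Around the rest of the reacting ring, the two members are about the same in the charge on C8, the charge on C9 and the charge on O1, all at the transition state. Where the step ends, the reaction energy in electronic energy between the separate, relaxed molecules of the two sides at ωB97M-V/def2-TZVP//B3LYP-D3(BJ)/def2-SVP in the gas phase for the hydrogen member, -26.5 kcal/mol, and that for the fluoro member, -26.3 kcal/mol, are about the same. A second look at the two barriers closes the comparison: the barrier in electronic energy above the separated molecules at B3LYP-D3(BJ)/def2-SVP in the gas phase for the hydrogen member, 18.1 kcal/mol, is lower than that for the fluoro member, 19.9 kcal/mol.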